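In `C[c:1]1[nH][cH:9][c:2](N)[c:5]1O>>C[C:1]12N[CH:9]1[C:2](N)=[C:5]2O`, a methyl group sits on C1 and a hydrogen on C9, and these two carbons flank the ring nitrogen. A hydroxyl group stands on C5, next to C1, and an amino group on C2, next to C9. The steps classed with this one are steps that start from one molecule, taken from two public data sets and computed anew; they share one pattern of bonds with it: a carbon-carbon bond forms, an aromatic carbon-carbon bond becomes a double bond, two aromatic carbon-carbon bonds become single bonds and two aromatic carbon-nitrogen bonds become single bonds. In the steps of one class the same bonds change and the same ones share an atom; the members have at most 9 non-hydrogen atoms.

What is the starting molecule? It is a substituted pyrrole: a five-membered aromatic ring of four carbons and one nitrogen, and that nitrogen carries a hydrogen.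

Which bonds change? C1-C9 forms across the ring. C5-C1 drops to a single bond, and so does C2-C9. C5-C2 rises to a double bond, the only double bond in the drawn product.

What is new in the product? Its skeleton is made of two rings that share the new bond: a three-membered ring that holds the nitrogen and a four-membered ring that holds the double bond. As drawn, C1 is now a saturated carbon bearing the methyl group, and C9 a saturated carbon bearing one hydrogen. The amino group on C2 and the hydroxyl group on C5 now stand on the two ends of the double bond.

Measured from the minimum at the reactant end of the path, the two barriers share one level, B3LYP-D3(BJ)/def2-SVP in the gas phase, which also gave geometries and harmonic frequencies; in this class one molecule passes through the saddle point. A barrier with zero-point energy is the electronic barrier plus the change in the energy that vibrations retain at absolute zero. This step has an electronic barrier of 95.3 kcal/mol; with zero-point energy it stands at 93.2 kcal/mol: a correction of -2.1 kcal/mol. Among 58 steps of this class the correction runs from -2.9 kcal/mol to -1.6 kcal/mol in four cases of five, with -2.4 kcal/mol as its median; the step told here lies inside that range. An estimate for a further step of the class: its electronic barrier with 2.4 kcal/mol taken off, give or take 0.8 kcal/mol; at least four counted steps in five bear that out. 95.3 kcal/mol less 2.4 kcal/mol leaves 92.9 kcal/mol; computed: 93.2 kcal/mol; the gap, 0.3 kcal/mol, lies inside the margin.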